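In the nitrone `CC(=O)/[CH:8]=[N+:6](/C)[O-:9]`, C8 bears an acetyl group and one hydrogen, N6 bears a methyl group and the formal positive charge, and O9 bears the formal negative charge. In the alkyne `C[C:4]#[C:1]C(F)F`, C4 bears a methyl group and C1 a difluoromethyl group. The product is drawn as `CC(=O)[C@H:8]1[N:6](C)[O:9][C:1](C(F)F)=[C:4]1C`. As drawn, from left to right, this step is a 1,3-dipolar cycloaddition of a nitrone to an alkyne. C8-C4 forms, and O9-C1 forms as well. C8-N6 drops to a single bond, and the triple bond C4-C1 drops to a double bond. At the saddle point, the reacting atoms form a ring of five atoms. The drawn product holds a new five-membered ring and carries no formal charges on N6 and O9. Its double bond bears the difluoromethyl group at C1 and the methyl group at C4, while C8, now a stereocentre, bears the acetyl group and one hydrogen. On geometries from B3LYP-D3(BJ)/def2-SVP throughout: electronic energies in the gas phase, with barriers from the complex of the two partners. 20.2 kcal/mol at M06-2X/def2-TZVP, 19.0 kcal/mol at ωB97M-V/def2-TZVP: this step's barrier moves by -1.2 kcal/mol between the two. The median move among 55 steps of its class computed alike is -1.4 kcal/mol; eight of ten moves range from -2.1 kcal/mol to -1.0 kcal/mol: this step lies inside that span. The class's median added to the barrier at M06-2X/def2-TZVP estimates the barrier at ωB97M-V/def2-TZVP for a next step computed alike, 0.7 kcal/mol being the allowance: in the class itself that held for eight of ten or more of the steps. With no median added, this step's two barriers, 20.2 kcal/mol and 19.0 kcal/mol, are 1.2 kcal/mol apart; the median puts the sum at 18.8 kcal/mol, a distance of 0.2 kcal/mol: within the allowance. None of the 55 steps counted is this step.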